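One partner, `O=C1CC/[N+:8](=[CH:6]/C2CC2)[N-:3]1`, is a five-membered ring that holds a carbonyl group. N3 carries the formal negative charge and is bonded to the carbonyl carbon. N8 carries the formal positive charge, is bonded to N3 and to one ring methylene group, and is doubly bonded to C6. Two methylene groups link N8 to the carbonyl carbon, and they close the ring. C6 bears the cyclopropyl group and one hydrogen. The other partner, `C[N:4]=[CH2:5]`, has a methyl group on N4, and C5, doubly bonded to N4, is a methylene end.

The step as drawn is `O=C1CC/[N+:8](=[CH:6]/C2CC2)[N-:3]1.C[N:4]=[CH2:5]>>C[N:4]1[N:3]2C(=O)CC[N:8]2[C@@H:6](C2CC2)[CH2:5]1`. As drawn, from left to right, this step is a 1,3-dipolar cycloaddition of an azomethine imine to an imine. This way round is one of two ways in which these two partners could add; calculation alone does not settle which way such partners take in an experiment.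

The labels on the two sides name what must change. Two bonds form, C6-C5 and N3-N4. C6-N8 drops to a single bond, and C5-N4 drops to a single bond. The product, `C[N:4]1[CH2:5][C@H:6](C2CC2)[N:8]2CCC(=O)[N:3]12`, holds two five-membered rings beside the cyclopropyl group. N3 keeps the carbonyl carbon as a neighbour, and neither N3 nor N8 shows a formal charge there. N4 keeps its methyl group and carries bonds to N3 and C5. C6, still bearing the cyclopropyl group, is drawn as a stereocentre. The drawn structures leave open how the energy runs between the two sides.

In what follows, unless something else is named, barriers are counted from the complex of the two partners and given in electronic energy, in the gas phase, at B3LYP-D3(BJ)/def2-SVP, and by bond order is meant the Wiberg bond order in the IAO basis. Along the path the eye stays on C6-C5 and N3-N4: 25% of the way along the stretch of the path in which the bonds change, the electronic energy at B3LYP-D3(BJ)/def2-SVP in the gas phase lies 22.7 kcal/mol above the complex of the two partners; C6-C5 measures 2.00 Å (bond order 0.47), N3-N4 measures 2.27 Å (0.25).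

Where does the transition state lie? 27% of the stretch of the path in which the bonds change lies before the transition state. How high does it stand? The calculation gives a barrier of 23.0 kcal/mol above the complex of the two partners, in electronic energy at B3LYP-D3(BJ)/def2-SVP in the gas phase. Beside it stands a barrier of 25.6 kcal/mol above the complex of the two partners, in electronic energy at ωB97M-V/def2-TZVP//B3LYP-D3(BJ)/def2-SVP in the gas phase. The transition state here is exo.

Judged by the two forming bonds, what kind of transition state is this? Early or late is judged here by the bond orders: on average the two forming bonds have come 42% of their way at the transition state (early under 40%, late over 60%), which makes it central; the place on the way, in per cent of the stretch, is a second measure. The path has a single stage.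

Attention returns to C6-C5 and N3-N4: 51% of the way along the stretch of the path in which the bonds change, the electronic energy at B3LYP-D3(BJ)/def2-SVP in the gas phase lies 9.9 kcal/mol above the complex of the two partners; C6-C5 measures 1.58 Å (bond order 0.93), N3-N4 measures 1.73 Å (0.75). At 51% of that stretch the path is not yet at its end: the energy there lies 12.7 kcal/mol above the minimum at the product end of the path. The step comes out with a -2.8 kcal/mol reaction energy between the minima at the two ends of the path, in electronic energy at B3LYP-D3(BJ)/def2-SVP in the gas phase.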